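`C[C:9](O)=[O:2].N[CH:4]=[CH2:7]`

Four atoms carry everything that changes here: C9 and O2 of `C[C:9](O)=[O:2]`, C4 and C7 of `N[CH:4]=[CH2:7]`, and at the saddle point these four reacting atoms make up a ring. Read from the drawn structures, C9-C7 forms and O2-C4 forms. The carbonyl bond C9-O2 drops to a single bond, and C4-C7 drops to a single bond as well. What comes out is `C[C@@:9]1(O)[O:2][C@H:4](N)[CH2:7]1`, in which C9 still holds its methyl and hydroxyl groups and C4 still holds its amino group.

So much the drawings tell. They give no height for the saddle point, and a height means something only once its conventions are fixed. Here barriers are counted from the separated molecules; unless something else is named they are given in electronic energy, in the gas phase, at B3LYP-D3(BJ)/def2-SVP. The saddle point and the minima on both sides were optimised at that level, and every other level named below is a single point on those structures.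

How high is the climb at the geometry's own level? The calculation gives a barrier in electronic energy above the separated molecules at B3LYP-D3(BJ)/def2-SVP in the gas phase that comes to 39.2 kcal/mol.

What does the number owe to the dispersion term? Leaving that term out, the calculation gives a barrier in electronic energy above the separated molecules at B3LYP/def2-SVP//B3LYP-D3(BJ)/def2-SVP in the gas phase that comes to 44.2 kcal/mol. Seen from the other side, at B3LYP-D3(BJ)/def2-SVP, in electronic energy, the D3(BJ) dispersion term lowers the barrier, counted from the separated molecules, by 5.1 kcal/mol.

What happens to the barrier when the level itself is exchanged? The next one in line gives a barrier in electronic energy above the separated molecules at M06-2X/def2-TZVP//B3LYP-D3(BJ)/def2-SVP in the gas phase that comes to 40.6 kcal/mol. Set against the geometry's own level, in electronic energy in the gas phase, the change from B3LYP-D3(BJ)/def2-SVP to M06-2X/def2-TZVP//B3LYP-D3(BJ)/def2-SVP raises the barrier, counted from the separated molecules, by 1.4 kcal/mol.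

One level remains to be asked. It yields a barrier in electronic energy above the separated molecules at ωB97M-V/def2-TZVP//B3LYP-D3(BJ)/def2-SVP in the gas phase that comes to 39.3 kcal/mol. As for the shift, in electronic energy in the gas phase, the change from B3LYP-D3(BJ)/def2-SVP to ωB97M-V/def2-TZVP//B3LYP-D3(BJ)/def2-SVP moves the barrier, counted from the separated molecules, by 0.1 kcal/mol, which counts as about the same.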